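`COC(=O)c1ccc([C:9]#[N+:3][N-:7][C:5](C)=[O:6])cc1`

Which bonds have to be made and which broken among C9, N3, N7, C5 and O6 in `COC(=O)c1ccc([C:9]#[N+:3][N-:7][C:5](C)=[O:6])cc1>>COC(=O)c1ccc(-[c:9]2[n:3][n:7][c:5](C)[o:6]2)cc1`?

As drawn, from left to right, this step is a ring closure of an N-acyl nitrile imine to a 1,3,4-oxadiazole.

One bond has to be made, C9-O6, and no pair of bonded atoms comes apart; the remaining work is a change of bond type along the chain. The reactant is a para-disubstituted benzene with a methyl ester group on one ring carbon and an open chain on the opposite one. That chain starts at C9, which is bonded to the ring carbon and has a triple bond to N3. N3 bears a formal positive charge and is joined to N7, which bears a formal negative charge. N7 is bonded to C5, the carbonyl carbon of an acetyl group, and C5 has a methyl group and a double bond to O6. O6 is terminal, bonded to C5 alone.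

The product has no formal charges. It is again a para-disubstituted benzene, and its open chain has become a five-membered ring of two carbons, two adjacent nitrogens and one oxygen. In that ring O6 is bonded to both C5 and C9. C5-O6 drops to a single bond, and N7-C5 rises to a double bond. C9-N3, triple in the reactant, is a double bond in the product when the ring is written with localised bonds.

The two levels differ in how the energy is computed, not in the structures: the geometries are those of B3LYP-D3(BJ)/def2-SVP; all energies are electronic energies in the gas phase; each reaction energy is taken between the reactant and the product, each at its lowest located minimum.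

This step's reaction energy reads -33.2 kcal/mol at B3LYP-D3(BJ)/def2-SVP and -42.4 kcal/mol at ωB97M-V/def2-TZVP, a shift of -9.2 kcal/mol.

Within the class, over 134 counted steps, shifts run from -9.7 kcal/mol to -8.1 kcal/mol in eight cases of ten, with a median of -8.9 kcal/mol; this step is among those counted and lies inside that span.

For a further step in this class, take 8.9 kcal/mol off the value at B3LYP-D3(BJ)/def2-SVP, and the result estimates that step's reaction energy at ωB97M-V/def2-TZVP, with a margin of 0.8 kcal/mol, that span's farthest reach from its median; that margin is on the change of level alone.

Worked on this step, -33.2 kcal/mol less 8.9 kcal/mol makes -42.1 kcal/mol, against -42.4 kcal/mol at ωB97M-V/def2-TZVP; the difference, 0.3 kcal/mol, is inside the margin.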